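Start with the groups around the reacting atoms, read from the drawing: `COC(=O)[C@@H]1[C@@H](C(C)=O)[C@H:5]2[N:6]=[N:2][C@:8]1(C)[N:3]=[N:1]2>>COC(=O)[C@@H]1[C@@H](C(C)=O)[CH:5]=[N:6][N:2]=[C:8]1C.[N:1]#[N:3]`. The step drawn here, read from left to right, is a retro-Diels-Alder loss of dinitrogen from the bicyclic adduct of an azine and an alkene.

The reactant `COC(=O)[C@@H]1[C@@H](C(C)=O)[C@H:5]2[N:6]=[N:2][C@:8]1(C)[N:3]=[N:1]2` has two bridgehead carbons, C5 and C8. C5 carries a hydrogen and C8 carries a methyl group. Each of the two is bonded to two nitrogens and one further ring carbon. Three bridges of two atoms each join C5 and C8. One bridge is N6 and N2, double-bonded to each other, with N6 on C5 and N2 on C8. A second is N1 and N3, also double-bonded to each other, with N1 on C5 and N3 on C8. The third is a pair of singly bonded ring carbons, each with one hydrogen. The one bonded to C5 bears an acetyl group, and the one bonded to C8 bears a methyl ester group.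

On the product side stand two molecules. One, `COC(=O)[C@H]1[C:8](C)=[N:2][N:6]=[CH:5][C@@H]1C(C)=O`, is a single ring of six atoms, four carbons and two nitrogens. Its ring runs from C5 to N6, N2 and C8, then through the ester-bearing carbon and the acetyl-bearing carbon back to C5. The other, `[N:1]#[N:3]`, is dinitrogen, made up of N1 and N3.

Two bonds are gone, C8-N3 and N1-C5, and no bond stands between atoms that were unbonded in the reactant. C8-N2 rises to a double bond, and so does C5-N6. N6-N2 drops to a single bond. N3-N1 rises to a triple bond.

A reaction energy is the difference between the separate, relaxed molecules of the two sides; the comparison is of electronic energies in the gas phase; one set of geometries, optimised at B3LYP-D3(BJ)/def2-SVP, serves both levels. For this step the calculation gives a reaction energy of -34.6 kcal/mol at B3LYP-D3(BJ)/def2-SVP and of -37.7 kcal/mol at ωB97M-V/def2-TZVP: the reaction energy shifts by -3.1 kcal/mol. Among the 538 steps counted for this class, the same change of level shifts the reaction energy by -3.1 kcal/mol in the median, by -3.6 kcal/mol to -2.4 kcal/mol in eight of ten; this step, one of those counted, lies inside that span. As to a further step of the class, take 3.1 kcal/mol off the value at B3LYP-D3(BJ)/def2-SVP, and the result estimates that step's reaction energy at ωB97M-V/def2-TZVP, usually to within 0.7 kcal/mol, as far as that span reaches from the median; that margin is on the change of level alone. On this step -34.6 kcal/mol less 3.1 kcal/mol gives -37.7 kcal/mol, which is the value computed at ωB97M-V/def2-TZVP to the tenth.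

How often such an estimate holds was counted on some computed cases of the class; for further cases it may hold less often.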